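At the reactant end of the path, before any bond has started to change, the two partners are the molecules as drawn. One is the azimine `COC(=O)[N-:4]/[N+:3](C)=[N:5]/C`, a chain of three nitrogen atoms. N4 at one end carries a formal negative charge and a methoxycarbonyl group; N3 in the middle carries a formal positive charge and a methyl group; N5 at the other end carries a methyl group and is joined to N3 by a double bond. The other partner is the alkene `COC(=O)[CH:2]=[CH2:8]`. Its double bond links C2, which carries a methoxycarbonyl group and one hydrogen, to C8, a methylene end. The product is `COC(=O)[N:4]1[N:3](C)[N:5](C)[CH2:8][C@@H:2]1C(=O)OC`. The step drawn here, read from left to right, is a 1,3-dipolar cycloaddition of an azimine to an alkene.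

Reading the two sides against each other gives the bond changes. N5 and C8 are unbonded in the reactants and bonded in the product, so N5-C8 forms. N4 and C2 stand in the same relation, so N4-C2 forms as well. Two bonds form, and they join the two ends of the nitrogen chain to the two carbon atoms of the alkene. The methyl-bearing end N5 goes to the methylene end C8, and N4, with its methoxycarbonyl group, goes to C2, which bears a methoxycarbonyl group of its own. N5-N3 drops to a single bond. C8-C2 drops to a single bond. The product holds a five-membered ring. Going round it, the atoms are N4, N3, N5, C8 and C2, and C2 is bonded back to N4. The formal charges on N4 and N3 are absent from the product, where each of the three nitrogen atoms is neutral and has three single bonds. C2 now bears N4, C8, the methoxycarbonyl group and one hydrogen, and it is a stereocentre as drawn. C8 is a ring methylene group between N5 and C2. The transition state of this path has the shape endo, with the ester carbonyl group on C2 turned s-cis to the C8-C2 double bond.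

Counted from the complex of the two partners, the energies are electronic, at B3LYP-D3(BJ)/def2-SVP in the gas phase; how far a bond has come is measured by the share made of its change in Wiberg bond order from end to end of the path. The step has a barrier of 11.7 kcal/mol and a reaction energy of -26.0 kcal/mol. The saddle point in numbers: N5-C8 1.92 Å (bond order 0.51) and N4-C2 2.24 Å (bond order 0.28). On the mean the two forming bonds have come 39% of their way at the saddle point; the 45 steps of its class computed alike show a median of 39%, eight of ten between 35% and 41%: this step lies inside that span. These steps split at their median reaction energy, -26.9 kcal/mol: the more downhill half has its saddle points at a median of 38%, the other half at 40%: in this class the bonds have come less far at the saddle points of the more downhill steps; this step is of the less downhill half. Beside two other classes computed alike, from the most downhill on, each with its median reaction energy and the median of how far the bonds have come at its saddle points: 222 steps of the kind a diimide reduction of an alkene: -71.4 kcal/mol, 21%; this step's own class, 45 steps: -26.9 kcal/mol, 39%; 71 steps of the kind a 1,3-dipolar cycloaddition of nitrous oxide to an alkene: +0.9 kcal/mol, 42%. A next step of this step's class has 4 points to allow for around the class's median: eight of ten or more of its steps keep within that; less far the more downhill that next step is. At the more reliable ωB97M-V/def2-TZVP the median reaction energy for the 1,3-dipolar cycloaddition of nitrous oxide to an alkene would be about -5 kcal/mol in place of +0.9 kcal/mol, so over half of the steps counted for it are downhill, not uphill.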